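`c1cncc([C:6](/[CH:1]=[CH:5]\[CH:7]=[CH2:8])=[CH2:4])c1`

Bonds to make and break, by label: C8-C4 forms, the one new sigma bond of this step. C7-C5 rises to a double bond, and C1-C6 rises to a double bond too. C8-C7, C5-C1 and C6-C4 each drop to a single bond. Nothing breaks outright; the other five bonds change order.

Whole reaction with labels, for reference: `c1cncc([C:6](/[CH:1]=[CH:5]\[CH:7]=[CH2:8])=[CH2:4])c1>>c1cncc([C:6]2=[CH:1][CH:5]=[CH:7][CH2:8][CH2:4]2)c1`.

The reactant is `[CH2:8]=[CH:7]/[CH:5]=[CH:1]\[C:6](=[CH2:4])c1cccnc1`, one open molecule with no partner. Reading along its chain: C4 is a methylene end, double-bonded to C6; C6 is joined to C1; C1 is double-bonded to C5; C5 is joined to C7; C7 is double-bonded to C8, the other methylene end. That makes three double bonds alternating with two single bonds along six carbons. The double bond between C1 and C5 is drawn cis, with C6 and C7 on the same side of it. C1, C5 and C7 each carry one hydrogen and no other group. C4 and C8 carry two hydrogens each.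

The chain has one substituent, a pyridine ring on C6, and C6 is the direct neighbour of C4, one of the two atoms of the new bond. The pyridine ring is attached through a ring carbon separated from the ring nitrogen by one other ring carbon. None of its bonds is among those that change.

The product is `[CH:5]1=[CH:7][CH2:8][CH2:4][C:6](c2cccnc2)=[CH:1]1`, an isomer of the reactant. Its new carbocycle has six members and two double bonds, joined to each other by a single bond. Going round the ring: C6, C1, C5, C7, C8, C4, and back to C6. C4 and C8 are neighbouring ring methylenes. The pyridine ring stays on C6, which now has C1 and C4 as its ring neighbours, and it is still the only substituent.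

A card of this reaction's class is counted over 39 reactions that we have computed ourselves, each with a path that joins its two ends; each is, as drawn, a 6 pi electrocyclic ring closure; all of them start from a 2-substituted hexatriene. At ωB97M-V/def2-TZVP//B3LYP-D3(BJ)/def2-SVP in the gas phase, all energies are electronic; a barrier counts from the minimum at the reactant end of the path. The card's barriers have a median of 22.8 kcal/mol; eight of ten lie between 21.2 kcal/mol and 24.1 kcal/mol. Tried on its own members, each left out in turn, the median of the others misses the calculated barrier by 1.0 kcal/mol on the mean; 90% of these estimates lie within two kcal/mol. The card's estimate for this reaction, made without it, comes to 22.8 kcal/mol. The calculation gives a barrier of 23.0 kcal/mol. That lies inside the span of the card's middle eight tenths. The estimate missed by 0.2 kcal/mol, too low; that is smaller than the card's mean error of 1.0 kcal/mol. At the saddle point, for C8-C4 eight of ten of the card's reactions have 2.27 Å to 2.29 Å, the card estimates 2.28 Å, and the calculation gives 2.27 Å. Judged by how far the bond changes have come, the transition state is central.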